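`C/[N+:6]([CH2-:1])=[CH:8]/[C:7](C)=O.FC(F)(F)[CH:2]=[CH2:4]`

On the shared reactant, `[CH2-:1]/[N+:6](C)=[CH:8]\[C:7](C)=O`, an acetyl group stands on C8, attached through C7, and a methyl group stands on N6, the nitrogen between C8 and the methylene end C1. The structure carries two formal charges, a positive one at N6 and a negative one at C1. Each of the four alkenes has an unsubstituted methylene end, C4, and a substituted carbon, C2, which bears the group that varies. The shared reactant is drawn identically in all four reactions, and C1, N6, C7 and C8 keep their meaning from member to member. Likewise, C2 and C4 name the same two positions in every alkene.

The bonds that must form are the same throughout. C8-C2 forms between the acetyl-bearing carbon and the substituted alkene carbon, and C1-C4 forms between the two methylene ends. C2-C4 drops to a single bond, and so does N6-C8. For the trifluoromethyl member, the whole change is `C/[N+:6]([CH2-:1])=[CH:8]/[C:7](C)=O.FC(F)(F)[CH:2]=[CH2:4]>>C[N:6]1[CH2:1][CH2:4][C@H:2](C(F)(F)F)[C@H:8]1[C:7](C)=O`. Each product contains a five-membered ring of four carbons and one nitrogen, and the acetyl group and the varied group end up on neighbouring ring carbons.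

Only the group on C2 differs, and the atom standing directly on C2 sorts the alkenes into two pairs. In `[CH2:4]=[CH:2]C(F)(F)F` and `[CH2:4]=[CH:2]CC#N` that atom is carbon. It bears three fluorine atoms in the trifluoromethyl group, whereas in the cyanomethyl group it is a methylene carbon with a cyano group attached. The fluorine atoms stand two bonds from C2, and so does the carbon of the cyano group. In `C=COC` and `C=C[Se]C` the attached atom carries a methyl group, and that atom is oxygen in the methoxy group and selenium in the methylseleno group. The discussion that follows keeps to computed barriers, reaction energies, distances and bond orders.

From the structures one would expect the shared reactant to act as a nucleophile toward each alkene, even with the acetyl group attached. The forecaster reasoned that the barrier should depend on how well the group on C2 lowers the empty orbital of the alkene. The forecaster expected that the trifluoromethyl group would pull that orbital down by induction and would give the lowest barrier of the four. It reasoned that selenium would stabilize a developing charge beside it and would offer a low-lying antibonding orbital along the carbon-selenium bond; it judged that the methylseleno member would come second. The forecaster thought that the cyano group would act only weakly from one carbon away and would leave the cyanomethyl member third. The forecaster argued that the methoxy group would donate into the double bond and raise the empty orbital, and that this alkene would present the highest barrier of the four.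

The barriers come next, and all of them stand on one footing: barriers are counted from the separated molecules; unless something else is named they are given in electronic energy, in the gas phase, at ωB97M-V/def2-TZVP//B3LYP-D3(BJ)/def2-SVP.

The blind forecast that the barriers would rise in the order the trifluoromethyl member, the methylseleno member, the cyanomethyl member and the methoxy member holds as far as the calculation tells them apart: in rising order of the barrier in electronic energy above the separated molecules at ωB97M-V/def2-TZVP//B3LYP-D3(BJ)/def2-SVP in the gas phase: the trifluoromethyl member, -0.2 kcal/mol; the methylseleno member, 2.9 kcal/mol, and the cyanomethyl member, 3.6 kcal/mol, about the same; the methoxy member, 6.5 kcal/mol.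

Across the four reactions, the calculation gives a range of 6.7 kcal/mol between the lowest and the highest value of the barrier in electronic energy above the separated molecules at ωB97M-V/def2-TZVP//B3LYP-D3(BJ)/def2-SVP in the gas phase in the series.

A series repays reading when a second quantity can be laid alongside its barriers, one quantity at a time. The overall energy of each reaction is the quantity to take up at this point.

In rising order of the reaction energy in electronic energy between the separate, relaxed molecules of the two sides at ωB97M-V/def2-TZVP//B3LYP-D3(BJ)/def2-SVP in the gas phase: the trifluoromethyl member, -59.3 kcal/mol, and the cyanomethyl member, -59.2 kcal/mol, about the same; the methylseleno member, -55.3 kcal/mol, and the methoxy member, -54.4 kcal/mol, about the same.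

Does the reaction energy go along with the barrier here?

Among the four members, in every pair that differs in both, the lower barrier in electronic energy above the separated molecules at ωB97M-V/def2-TZVP//B3LYP-D3(BJ)/def2-SVP in the gas phase goes with the lower reaction energy between the separate, relaxed molecules of the two sides; in two further pairs the barrier differs though the reaction energy does not.

Now the two forming bonds at the transition state, C8-C2 and C1-C4.

In rising order of the length of C8-C2 at the transition state: the cyanomethyl member, 2.55 Å, and the methylseleno member, 2.55 Å, and the trifluoromethyl member, 2.55 Å, about the same; the methoxy member, 2.65 Å.

For the bond that closes between the two methylene ends, in rising order of the length of C1-C4 at the transition state: the methoxy member, 2.12 Å; the cyanomethyl member, 2.17 Å; the methylseleno member, 2.21 Å; the trifluoromethyl member, 2.26 Å.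

Does the C1-C4 distance at the transition state go along with the barrier?

Among the four members, in every pair that differs in both, the lower barrier in electronic energy above the separated molecules at ωB97M-V/def2-TZVP//B3LYP-D3(BJ)/def2-SVP in the gas phase goes with the longer C1-C4 distance at the transition state.

Bond orders offer a second view of the same two contacts.

Bond orders are Wiberg bond orders in the IAO basis, at B3LYP-D3(BJ)/def2-SVP. Each member can now be taken on its own terms.

C1-C4 has covered 32% of the way to its product bond order at the transition state of the trifluoromethyl member, and C8-C2 has covered 19% of the way to its product bond order.

For the alkene with oxygen on C2, C1-C4 has covered 41% of the way to its product bond order at the transition state of the methoxy member, and C8-C2 has covered 19% of the way to its product bond order. At the transition state of the methoxy member, C1-C4 is further along than C8-C2.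

The alkene with the cyano group gives another pair of values: C1-C4 has covered 39% of the way to its product bond order at the transition state of the cyanomethyl member, and C8-C2 has covered 23% of the way to its product bond order.

With selenium on C2, C1-C4 has covered 35% of the way to its product bond order at the transition state of the methylseleno member, and C8-C2 has covered 21% of the way to its product bond order.

As for the place of the saddle point along the path, the transition state is early in all four members.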